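The trimethylsilyl member: `C[Si](C)(C)/[CH:9]=[CH:3]/[CH2:8][O:4][CH:2]=[CH2:6]>>C[Si](C)(C)[C@@H:9]([CH2:6][CH:2]=[O:4])[CH:3]=[CH2:8]`. The trifluoromethyl member: `FC(F)(F)/[CH:9]=[CH:3]/[CH2:8][O:4][CH:2]=[CH2:6]>>FC(F)(F)[C@@H:9]([CH2:6][CH:2]=[O:4])[CH:3]=[CH2:8]`. Taken from left to right as drawn, each of the two reactions is a Claisen-type [3,3]-sigmatropic rearrangement of an allyl vinyl or allyl aryl ether, sulfide or amine.

The trimethylsilyl member and the trifluoromethyl member share one chain of six labelled atoms, running C6, C2, O4, C8, C3, C9. On the left-hand side of each stands an open-chain ether: O4 links a vinyl unit, in which C2 is doubly bonded to the terminal methylene C6, to an allyl unit, in which the methylene C8 is bonded to C3 and C3 is doubly bonded to C9. On the right-hand side of each stands an aldehyde that also carries a terminal vinyl unit. C6-C9 is the new bond of the right-hand side, and O4-C8 is lost. C2-O4 rises to a double bond, and so does C8-C3; C6-C2 drops to a single bond, and so does C3-C9. C9 is drawn as a stereocentre on the right-hand side. The one group changed is the one on C9: the trimethylsilyl member has a trimethylsilyl group there, bonded through silicon, and the trifluoromethyl member has a trifluoromethyl group, bonded through carbon. On the left-hand side, this group stands on the doubly bonded partner of C3; on the right-hand side, it stands on the atom that carries the new bond to C6.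

Which member has the lower, that is the more negative, reaction energy is said only for differences above 1.0 kcal/mol; gas phase and electronic energy are common to the four reaction energies; a reaction energy is, for both members, the difference between the reactant and the product, each at its lowest located minimum, left-hand side subtracted from right-hand side; reactants and products keep the structures optimised at B3LYP-D3(BJ)/def2-SVP, at whichever level their energy is computed. For the reaction energy at B3LYP-D3(BJ)/def2-SVP the calculation returns -17.3 kcal/mol for the trimethylsilyl member and -17.3 kcal/mol for the trifluoromethyl member: to the tenth the two values agree, too close to call. Taken at ωB97M-V/def2-TZVP, the reaction energy is -16.2 kcal/mol in the trimethylsilyl member's case and -17.9 kcal/mol in the trifluoromethyl member's: a difference of 1.7 kcal/mol, and the trifluoromethyl member lies lower. On paper, the trifluoromethyl member's reaction forwards and the trimethylsilyl member's backwards add up to an exchange, whose energy is the trifluoromethyl member's reaction energy less the trimethylsilyl member's. As the level changes, the trimethylsilyl member's reaction energy shifts by +1.1 kcal/mol, the trifluoromethyl member's by -0.6 kcal/mol: the difference goes from 0.0 kcal/mol to -1.7 kcal/mol, a change of 1.7 kcal/mol. Within the class (1,459 counted pairs from 1,490 reactions), one reaction energy shifts by 1.1 kcal/mol and a pair's difference by 0.7 kcal/mol (median sizes); in eight pairs out of ten the difference changes by 1.5 kcal/mol at most; for the 1,071 pairs that can be ranked at B3LYP-D3(BJ)/def2-SVP, the ranking at ωB97M-V/def2-TZVP is the same in 929, reversed in 1 and too close to call in 141; this pair is one of the pairs counted for the class. If a pair is a new one of this class, carry the difference at B3LYP-D3(BJ)/def2-SVP over unchanged; eight times out of ten the difference at ωB97M-V/def2-TZVP lies within 1.5 kcal/mol of that; in 929 of the 1,071 ranked pairs the lower member stays the same; single reaction energies are shifted more, but less than twice as much: 1.1 kcal/mol against 0.7 kcal/mol in the median; the accuracy of either level is not what these counts test. Held against that rule, this pair's difference changes by 1.7 kcal/mol, outside the rule's 1.5 kcal/mol; and a ranking is possible at ωB97M-V/def2-TZVP (the trifluoromethyl member lower) but not at B3LYP-D3(BJ)/def2-SVP.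

How often such an estimate holds was counted on some computed cases of the class; for further cases it may hold less often.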